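Student: When a barrier is quoted for this addition, how far does the number move from one level of theory to the next?

Tutor: Let us begin with the two molecules as they are drawn. In `C[NH:9][OH:5]` the nitrogen N9 carries a methyl group, one hydrogen and the oxygen O5, and O5 in turn carries the hydrogen H5. In `CC[C:2]#[N:7]` the carbon C2 bears an ethyl group on one side and is triply bonded to N7 on the other. The product is `CC/[C:2](=[N:7]/[H])[N@@H+:9](C)[O-:5]`. Reading across, C2-N9 forms, which joins the two molecules. H5 changes its place: O5-H5 breaks and N7-H5 forms. In the drawn product N9 has four neighbours and a positive formal charge, O5 is left with a negative one, and C2-N7 is drawn as a double bond. At the saddle point the reacting atoms form a ring of five atoms, namely C2, N7, H5, O5 and N9.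

Now to your question. How high is the climb to that ring, and what happens to the number when only the level is exchanged? A convention comes before any energy: barriers are counted from the separated molecules; unless something else is named they are given in electronic energy, in the gas phase, at B3LYP-D3(BJ)/def2-SVP. That is also the level at which the saddle point and the minima on both sides were optimised; every other level is a single point on those same geometries.

At the geometry's own level the calculation gives a barrier of 10.8 kcal/mol in electronic energy above the separated molecules at B3LYP-D3(BJ)/def2-SVP in the gas phase. What does the same functional give once its dispersion term is left out? There the calculation gives a barrier of 16.2 kcal/mol in electronic energy above the separated molecules at B3LYP/def2-SVP//B3LYP-D3(BJ)/def2-SVP in the gas phase. Put as a difference, at B3LYP-D3(BJ)/def2-SVP, in electronic energy, the D3(BJ) dispersion term lowers the barrier, counted from the separated molecules, by 5.4 kcal/mol.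

Next we change both functional and basis set. The first such single point yields a barrier of 18.4 kcal/mol in electronic energy above the separated molecules at M06-2X/def2-TZVP//B3LYP-D3(BJ)/def2-SVP in the gas phase. Against our starting number, going from B3LYP-D3(BJ)/def2-SVP to M06-2X/def2-TZVP//B3LYP-D3(BJ)/def2-SVP, in electronic energy in the gas phase, raises the barrier, counted from the separated molecules, by 7.6 kcal/mol.

One further functional remains, with that same basis set. It yields a barrier of 18.6 kcal/mol in electronic energy above the separated molecules at ωB97M-V/def2-TZVP//B3LYP-D3(BJ)/def2-SVP in the gas phase. For this last comparison, going from B3LYP-D3(BJ)/def2-SVP to ωB97M-V/def2-TZVP//B3LYP-D3(BJ)/def2-SVP, in electronic energy in the gas phase, raises the barrier, counted from the separated molecules, by 7.8 kcal/mol.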